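I start with the ring of six reacting atoms at the saddle point of `CN(C)/[CH:2]=[CH:6]/[CH:1]=[CH2:3].CC(=O)[C:8]#[CH:9]>>CC(=O)[C:8]1=[CH:9][C@@H:2](N(C)C)[CH:6]=[CH:1][CH2:3]1`. I walk round it atom by atom. The partner `CN(C)/[CH:2]=[CH:6]/[CH:1]=[CH2:3]` brings a chain of four carbons: C2, C6, C1 and C3. The partner `CC(=O)[C:8]#[CH:9]` brings C8 and C9. C2 carries the dimethylamino group. C8 carries the acetyl group. C9 carries a hydrogen.

Now I read the product, `CC(=O)[C:8]1=[CH:9][C@@H:2](N(C)C)[CH:6]=[CH:1][CH2:3]1`. Two bonds form: C3-C8 and C2-C9. C1-C6 rises to a double bond. C3-C1 drops to a single bond. C6-C2 drops to a single bond as well. C8-C9 is drawn triple on the left and double on the right. I fix that picture and move on.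

The step drawn here, read from left to right, is a Diels-Alder reaction with an alkyne as the dienophile. Turning an acyl group about its bond to the alkyne carbon can give more than one saddle point, and only one of them is given here, so its barrier is not shown to be the lowest; in a check of twelve reactions of ester and ketone alkynes (b3lyp-d3bj with def2-svp, three starts each, one group turned) two or three were found, the next about as high as the lowest on ten.

Now the energy. I pin down the structures I am working with. The saddle point and the minima on both sides were optimised at B3LYP-D3(BJ)/def2-SVP. Every other level in my notes is a single point on those structures. Here the level is B3LYP-D3(BJ)/def2-SVP in the gas phase, energies are told in electronic energy and a barrier is measured from the separated molecules, save where something else is named. How high is the saddle point at the geometry's own level? The calculation gives a 12.8 kcal/mol barrier in electronic energy above the separated molecules at B3LYP-D3(BJ)/def2-SVP in the gas phase.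

What does each other level give? I take one functional after another, and one basis set after another within each. I begin with a 10.8 kcal/mol barrier in electronic energy above the separated molecules at PBE0-D3(BJ)/def2-SVP//B3LYP-D3(BJ)/def2-SVP in the gas phase. The next functional comes with two basis sets. One of them gives a 15.2 kcal/mol barrier in electronic energy above the separated molecules at M06-2X/6-31G(d)//B3LYP-D3(BJ)/def2-SVP in the gas phase. The other gives a 17.8 kcal/mol barrier in electronic energy above the separated molecules at M06-2X/def2-TZVP//B3LYP-D3(BJ)/def2-SVP in the gas phase. The final functional also comes with two basis sets. I write down a 16.7 kcal/mol barrier in electronic energy above the separated molecules at ωB97X-D/def2-SVP//B3LYP-D3(BJ)/def2-SVP in the gas phase. Beside it I write a 19.4 kcal/mol barrier in electronic energy above the separated molecules at ωB97X-D/def2-TZVP//B3LYP-D3(BJ)/def2-SVP in the gas phase.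

I turn to the two ends of the step. What separates the molecules on the left from the molecule on the right? My starting entry is a reaction energy of -61.4 kcal/mol in electronic energy between the separate, relaxed molecules of the two sides at B3LYP-D3(BJ)/def2-SVP in the gas phase. I keep the same order of levels. Next stands a reaction energy of -71.0 kcal/mol in electronic energy between the separate, relaxed molecules of the two sides at PBE0-D3(BJ)/def2-SVP//B3LYP-D3(BJ)/def2-SVP in the gas phase. Then comes a reaction energy of -66.1 kcal/mol in electronic energy between the separate, relaxed molecules of the two sides at M06-2X/6-31G(d)//B3LYP-D3(BJ)/def2-SVP in the gas phase. After it I note a reaction energy of -58.3 kcal/mol in electronic energy between the separate, relaxed molecules of the two sides at M06-2X/def2-TZVP//B3LYP-D3(BJ)/def2-SVP in the gas phase. The next entry is a reaction energy of -67.9 kcal/mol in electronic energy between the separate, relaxed molecules of the two sides at ωB97X-D/def2-SVP//B3LYP-D3(BJ)/def2-SVP in the gas phase. The list closes with a reaction energy of -60.7 kcal/mol in electronic energy between the separate, relaxed molecules of the two sides at ωB97X-D/def2-TZVP//B3LYP-D3(BJ)/def2-SVP in the gas phase.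

Back to the barrier. How large is each shift against the geometry's own level, and in which direction? I go through the levels once more, in the same order. Going from B3LYP-D3(BJ)/def2-SVP to PBE0-D3(BJ)/def2-SVP//B3LYP-D3(BJ)/def2-SVP, in electronic energy in the gas phase, lowers the barrier, counted from the separated molecules, by 2.0 kcal/mol. For the next pair, going from B3LYP-D3(BJ)/def2-SVP to M06-2X/6-31G(d)//B3LYP-D3(BJ)/def2-SVP, in electronic energy in the gas phase, raises the barrier, counted from the separated molecules, by 2.4 kcal/mol. With its second basis set, going from B3LYP-D3(BJ)/def2-SVP to M06-2X/def2-TZVP//B3LYP-D3(BJ)/def2-SVP, in electronic energy in the gas phase, raises the barrier, counted from the separated molecules, by 5.0 kcal/mol. I come to the final pair. Going from B3LYP-D3(BJ)/def2-SVP to ωB97X-D/def2-SVP//B3LYP-D3(BJ)/def2-SVP, in electronic energy in the gas phase, raises the barrier, counted from the separated molecules, by 3.9 kcal/mol. With its second basis set, going from B3LYP-D3(BJ)/def2-SVP to ωB97X-D/def2-TZVP//B3LYP-D3(BJ)/def2-SVP, in electronic energy in the gas phase, raises the barrier, counted from the separated molecules, by 6.6 kcal/mol.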